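`C[CH:9]=O.C/[C:8](O)=[C:3](/N)O`

Which bonds among C3, C8, C9 and H9 have to be made and broken in `C[CH:9]=O.C/[C:8](O)=[C:3](/N)O>>C[C:9](=O)[C@@:3](N)(O)[C@H:8](C)O`? In this step a carbon-carbon bond forms, a carbon-hydrogen bond forms, a carbon-hydrogen bond breaks and a carbon-carbon double bond becomes a single bond; the steps of its class, steps that start from two molecules, taken from a public data set and computed anew, all share this pattern of bonds between the same elements. The sorting looks at the changing bonds and at which of them share an atom, at nothing beyond in the molecules; the members hold up to 10 non-hydrogen atoms.

What are the two molecules? One is acetaldehyde, whose carbonyl carbon C9 carries a methyl group, a doubly bound oxygen and the hydrogen H9. The other is an open-chain alkene with a double bond between C3 and C8 and a substituent pair on each end. C3 carries an amino group and a hydroxyl group. C8 carries a methyl group and a hydroxyl group.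

Where does each reacting atom find its new partner? The hydrogen H9 passes from one molecule to the other: C9-H9 breaks and C8-H9 forms. C9 binds the other alkene carbon, and C3-C9 forms. C3-C8 drops to a single bond.

What do the reacting atoms make at the saddle point? C3, C8, H9 and C9 form a ring of four atoms there.

What is new in the product? The two molecules are now one open chain. C9 is a ketone carbon joined to C3. C3 bears four groups with no hydrogen on it, and C8 bears the former H9; each of these two carbons is drawn with a defined configuration.

Both barriers are electronic energies in the gas phase, counted from the separated molecules, on geometries from B3LYP-D3(BJ)/def2-SVP. From M06-2X/def2-TZVP to ωB97M-V/def2-TZVP this step's barrier goes from 34.3 kcal/mol to 32.1 kcal/mol: by -2.2 kcal/mol. That move has a median of -0.3 kcal/mol in its class (86 steps computed alike) and runs from -1.8 kcal/mol to +0.8 kcal/mol in eight of ten: this step lies under the lower end of that span. A small median move, -0.3 kcal/mol: the allowance is what to mind; what carries over to a next step computed alike is the barrier at M06-2X/def2-TZVP plus the class's median, with an allowance of 1.5 kcal/mol, as an estimate of the barrier at ωB97M-V/def2-TZVP: the sum lay that near in eight of ten or more of the steps counted. This step's own barriers, 34.3 kcal/mol at M06-2X/def2-TZVP and 32.1 kcal/mol at ωB97M-V/def2-TZVP, differ by 2.2 kcal/mol; once the median is added the distance is 1.9 kcal/mol (the sum: 34.0 kcal/mol): outside the allowance. This step is itself among the 86 steps counted.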